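Start with the structures. In `CC(=O)C[S:8]C.CCC[CH2:4][Br:5]>>CCC[CH2:4][S@@+:8](C)CC(C)=O.[Br-:5]` the sulfur S8 carries a methyl group and a methylene that leads on to a ketone, while C4 is the end carbon of an unbranched chain and bears Br5.

The step drawn here, read from left to right, is a bimolecular alkylation of a sulfide by an alkyl halide to a sulfonium salt.

What must change can be read from the same drawing: the S8-C4 bond forms and the C4-Br5 bond breaks. Two neutral molecules go in, and a sulfonium cation and a bromide anion come out.

What would one anticipate from these groups alone? The forecaster reasoned that the ketone would pull electron density from S8 through the bonds. It reasoned that this would make the sulfur a somewhat weaker nucleophile and raise the barrier a little. Bromide should be a good leaving group, and the unbranched primary carbon should be open to attack. For the overall energy the forecaster judged the bookkeeping roughly balanced, with a sulfur-carbon bond formed against a carbon-bromine bond broken. It argued that the polar medium alone would carry the step downhill, and that the ketone would leave the cation less stabilized than a simple one.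

Before any number can mean something, its terms have to be stated. The level is ωB97M-V/def2-TZVP//B3LYP-D3(BJ)/ma-def2-SVP (with p functions on hydrogen) in a conductor-like polarizable continuum model of acetonitrile and the energies are given in electronic energy, unless something else is named; a barrier is counted from the separated molecules; the geometries were optimised in that medium too.

How high, then, is the saddle point? The calculation finds a barrier of 18.9 kcal/mol in electronic energy above the separated molecules at ωB97M-V/def2-TZVP//B3LYP-D3(BJ)/ma-def2-SVP (with p functions on hydrogen) in a conductor-like polarizable continuum model of acetonitrile. The blind forecast of 24.5 kcal/mol for the barrier in electronic energy above the separated molecules at ωB97M-V/def2-TZVP//B3LYP-D3(BJ)/ma-def2-SVP (with p functions on hydrogen) in a conductor-like polarizable continuum model of acetonitrile was 5.6 kcal/mol too high.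

From where else could the count begin? The two partners also form a complex at the reactant end of the path, a minimum of its own. That starting point gives a barrier of 21.7 kcal/mol in electronic energy above the complex of the two partners at ωB97M-V/def2-TZVP//B3LYP-D3(BJ)/ma-def2-SVP (with p functions on hydrogen) in a conductor-like polarizable continuum model of acetonitrile. How far apart do the two zeros lie? Counted from the complex of the two partners the barrier in electronic energy at B3LYP-D3(BJ)/ma-def2-SVP (with p functions on hydrogen) in a conductor-like polarizable continuum model of acetonitrile is 3.7 kcal/mol higher than counted from the separated molecules. One caution: in a basis of this size each partner borrows the other's basis functions once the two are close, which lowers the complex and the transition state by a few kcal/mol against the separated molecules (basis-set superposition).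

The next thing to ask is how much of the barrier belongs to the method. Keep the geometries and change the functional and the basis set. Side by side, the barrier in electronic energy above the separated molecules in a conductor-like polarizable continuum model of acetonitrile, always with the saddle point and the minima on both sides as optimised at B3LYP-D3(BJ)/ma-def2-SVP (with p functions on hydrogen), comes to 12.4 kcal/mol at B3LYP-D3(BJ)/ma-def2-SVP (with p functions on hydrogen), 13.0 kcal/mol at B3LYP-D3(BJ)/def2-TZVP, 19.4 kcal/mol at M06-2X/def2-TZVP and 18.9 kcal/mol at ωB97M-V/def2-TZVP.

And the medium? Going from the gas phase to a conductor-like polarizable continuum model of acetonitrile at B3LYP-D3(BJ)/ma-def2-SVP (with p functions on hydrogen), both on the geometries optimised in a conductor-like polarizable continuum model of acetonitrile, in electronic energy, lowers the barrier, counted from the separated molecules, by 10.6 kcal/mol. Two further media put the same question. Going from the gas phase to a conductor-like polarizable continuum model of dichloromethane at B3LYP-D3(BJ)/ma-def2-SVP (with p functions on hydrogen), both on the geometries optimised in a conductor-like polarizable continuum model of acetonitrile, in electronic energy, lowers the barrier, counted from the separated molecules, by 9.3 kcal/mol. Going from the gas phase to a conductor-like polarizable continuum model of water at B3LYP-D3(BJ)/ma-def2-SVP (with p functions on hydrogen), both on the geometries optimised in a conductor-like polarizable continuum model of acetonitrile, in electronic energy, lowers the barrier, counted from the separated molecules, by 10.9 kcal/mol.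

Where does the step lead? The path closes with a reaction energy of -6.3 kcal/mol in electronic energy between the minima at the two ends of the path at ωB97M-V/def2-TZVP//B3LYP-D3(BJ)/ma-def2-SVP (with p functions on hydrogen) in a conductor-like polarizable continuum model of acetonitrile. The optimisation gives a reaction energy of -6.6 kcal/mol in electronic energy between the minima at the two ends of the path at B3LYP-D3(BJ)/ma-def2-SVP (with p functions on hydrogen) in a conductor-like polarizable continuum model of acetonitrile. The separate molecules show a reaction energy of -3.8 kcal/mol in electronic energy between the separate, relaxed molecules of the two sides at ωB97M-V/def2-TZVP//B3LYP-D3(BJ)/ma-def2-SVP (with p functions on hydrogen) in a conductor-like polarizable continuum model of acetonitrile. The blind forecast of -3.0 kcal/mol for the reaction energy in electronic energy between the separate, relaxed molecules of the two sides at ωB97M-V/def2-TZVP//B3LYP-D3(BJ)/ma-def2-SVP (with p functions on hydrogen) in a conductor-like polarizable continuum model of acetonitrile was 0.8 kcal/mol too high, which counts as a hit.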